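`CO[C:9](=[O:7])[CH-:6][N+:5]#[C:4]c1cccc(Cl)c1`

The reacting atoms form a chain of five. C4 carries a chlorophenyl ring, with the chlorine meta to the point of attachment, and is joined to N5 by a triple bond as drawn. N5 bears a formal positive charge and links C4 to C6. C6 bears one hydrogen and a formal negative charge. C9, the next atom along the chain, is the carbonyl carbon of an ester group: it holds the carbonyl oxygen O7 and a methoxy group. The step reads `CO[C:9](=[O:7])[CH-:6][N+:5]#[C:4]c1cccc(Cl)c1>>CO[c:9]1[o:7][c:4](-c2cccc(Cl)c2)[n:5][cH:6]1`. As drawn, from left to right, this step is a ring closure of a C-acyl nitrile ylide to an oxazole.

The drawing fixes what has to change. O7 and C4 stand at the two ends of the chain, and C4-O7 forms. The product holds a five-membered ring made of O7, C4, N5, C6 and C9, with the chlorophenyl ring on C4 and the methoxy group on C9. Reactant and product are isomers, and the hydrogen stays on C6. C6-C9, single in the reactant, gains double-bond character. C9-O7 drops to a single bond. C4-N5, triple in the reactant, is drawn double in the ring. The formal charges on N5 and C6 are gone in the product.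

How high is the saddle point on the way to this ring, and how much does that number differ from one level of theory to the next? The saddle point and the minima on both sides were optimised at B3LYP-D3(BJ)/def2-SVP; every other level named below is a single point on those structures. The level is B3LYP-D3(BJ)/def2-SVP in the gas phase, the energies are given in electronic energy and a barrier is counted from the reactant at its lowest located minimum, unless something else is named.

For the step itself, the calculation finds a 6.5 kcal/mol barrier above the reactant at its lowest located minimum, in electronic energy at B3LYP-D3(BJ)/def2-SVP in the gas phase. Single-point energies give a 7.9 kcal/mol barrier above the reactant at its lowest located minimum, in electronic energy at M06-2X/6-311+G(d,p)//B3LYP-D3(BJ)/def2-SVP in the gas phase. Next comes a 6.2 kcal/mol barrier above the reactant at its lowest located minimum, in electronic energy at PBE0-D3(BJ)/def2-TZVP//B3LYP-D3(BJ)/def2-SVP in the gas phase. The remaining level gives a 7.2 kcal/mol barrier above the reactant at its lowest located minimum, in electronic energy at ωB97X-D/def2-SVP//B3LYP-D3(BJ)/def2-SVP in the gas phase.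

What energy goes with the closed ring? Ring closure as a whole comes with a reaction energy of -24.5 kcal/mol between the reactant and the product, each at its lowest located minimum, in electronic energy at B3LYP-D3(BJ)/def2-SVP in the gas phase. The single points give a reaction energy of -30.1 kcal/mol between the reactant and the product, each at its lowest located minimum, in electronic energy at M06-2X/6-311+G(d,p)//B3LYP-D3(BJ)/def2-SVP in the gas phase. Next comes a reaction energy of -29.4 kcal/mol between the reactant and the product, each at its lowest located minimum, in electronic energy at PBE0-D3(BJ)/def2-TZVP//B3LYP-D3(BJ)/def2-SVP in the gas phase. The remaining level gives a reaction energy of -31.0 kcal/mol between the reactant and the product, each at its lowest located minimum, in electronic energy at ωB97X-D/def2-SVP//B3LYP-D3(BJ)/def2-SVP in the gas phase.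

How large is each difference in the barrier? Taking the levels in the same order, set against B3LYP-D3(BJ)/def2-SVP, M06-2X/6-311+G(d,p)//B3LYP-D3(BJ)/def2-SVP raises the barrier, counted from the reactant at its lowest located minimum, by 1.4 kcal/mol; both barriers are in electronic energy in the gas phase. For the second single point, set against B3LYP-D3(BJ)/def2-SVP, PBE0-D3(BJ)/def2-TZVP//B3LYP-D3(BJ)/def2-SVP moves the barrier, counted from the reactant at its lowest located minimum, by 0.3 kcal/mol: the two values count as about the same; both barriers are in electronic energy in the gas phase. For the remaining level, set against B3LYP-D3(BJ)/def2-SVP, ωB97X-D/def2-SVP//B3LYP-D3(BJ)/def2-SVP moves the barrier, counted from the reactant at its lowest located minimum, by 0.7 kcal/mol: the two values count as about the same; both barriers are in electronic energy in the gas phase.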